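Question: which bonds change in `C[C:5]#[N+:1][C-:4](c1ccncc1)[CH:8]=[CH2:3]>>C[C:5]1=[N:1][C:4](c2ccncc2)=[CH:8][CH2:3]1`, where does the transition state lie, and how high is the barrier?

Answer: C5 carries a methyl group and is triply bonded to N1, which bears the formal positive charge. C4 bears the formal negative charge, a pyridine ring and a vinyl group, with C8 as the inner carbon of that group and C3 as its methylene end. The step drawn here, read from left to right, is a 1,5-electrocyclisation of a C-vinyl nitrile ylide. The new bond is C5-C3, and no drawn bond breaks. The product `C[C:5]1=[N:1][C:4](c2ccncc2)=[CH:8][CH2:3]1` holds a five-membered ring. In the drawing, C8-C3 drops to a single bond, C4-C8 rises to a double bond, and C5-N1 goes from triple to double. C4-N1 is drawn single on both sides.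

How far apart are the two ends at the saddle point, and how much of each bond change has happened there? The optimised structure, with a single imaginary frequency of 408i cm-1, has a C5-C3 distance of 2.42 Å at the transition state, against a C5-C3 distance of 1.51 Å at the product end of the path. For the bonding, the charges are IAO charges and the bond orders are of Wiberg's kind, in the IAO basis, at B3LYP-D3(BJ)/def2-SVP. C5-C3 has covered 25% of the way to its product bond order at the transition state. Around the new bond the saddle point holds C4-C8 with a bond order of 1.30, C8-C3 with a bond order of 1.60 and C5-N1 with a bond order of 1.97. The remaining link of the chain shows C4-N1 with a bond order of 1.30. The transition state is early, and along the path the bonds change in one stage.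

What do the charges on the two ends do on the way to the saddle point? The calculation has a charge of 0.02 e on C5 at the reactant end of the path and then a charge of 0.09 e on C5 at the transition state. The methylene end shows a charge of -0.31 e on C3 at the reactant end of the path and then a charge of -0.32 e on C3 at the transition state.

How high is the climb to this point, and where does the step end? Energies are given in electronic energy at ωB97M-V/def2-TZVP//B3LYP-D3(BJ)/def2-SVP in the gas phase, unless something else is named, and a barrier is counted from the minimum at the reactant end of the path. The calculation gives a barrier in electronic energy above the minimum at the reactant end of the path at ωB97M-V/def2-TZVP//B3LYP-D3(BJ)/def2-SVP in the gas phase that comes to 9.1 kcal/mol. The step closes with a -51.5 kcal/mol reaction energy in electronic energy between the minima at the two ends of the path at ωB97M-V/def2-TZVP//B3LYP-D3(BJ)/def2-SVP in the gas phase.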